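`CC[O-:2].C[S@+:3](CC1CC1)[CH3:1]`

Let's start at the board with what has to happen: O2-C1 has to form and C1-S3 has to break. Those two bonds make up the list of changes, and everything else in the drawing stays as it is. Here is the reaction as drawn, with the reacting atoms labelled: `CC[O-:2].C[S@+:3](CC1CC1)[CH3:1]>>CC[O:2][CH3:1].C[S:3]CC1CC1`. As drawn, from left to right, this step is a bimolecular nucleophilic substitution at an onium salt by an anion.

On the left we have two species. One is `CC[O-:2]`, a two-carbon chain ending in O2, and O2 carries the formal negative charge. The other is `C[S+:3]([CH3:1])CC1CC1`, where S3 carries the formal positive charge and holds three carbon groups: two methyl groups, one of them with C1 as its carbon, and a third group. That third group is a methylene link to a three-membered carbon ring. On the right both formal charges are gone. C1 now sits on O2 in `CCOC`, and S3 remains in the neutral `CSCC1CC1`, holding two carbon groups.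

What we want from the calculation is a height, a place on the path for the saddle point, and a view of C1 and its two neighbours as we walk from the reactant end to the product end. Before any height goes on the board, we fix what our numbers mean. Unless something else is named, barriers are counted from the complex of the two partners and given in electronic energy, in a conductor-like polarizable continuum model of acetonitrile, at B3LYP-D3(BJ)/ma-def2-SVP (with p functions on hydrogen); the geometries were optimised in that medium too. The bond orders are of Wiberg's kind, in the IAO basis and the charges are IAO charges.

We put our eyes on the two labelled bonds, O2-C1 and C1-S3: at 2% of the stretch of the path in which the bonds change, the electronic energy at B3LYP-D3(BJ)/ma-def2-SVP (with p functions on hydrogen) in a conductor-like polarizable continuum model of acetonitrile is 8.5 kcal/mol above the complex of the two partners, with O2-C1 at 2.46 Å (bond order 0.07), C1-S3 at 1.89 Å (0.90).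

Both bonds on our board share C1, and the saddle point is the place we ask about next. Where does the transition state lie? The transition state lies at 33% of the stretch of the path in which the bonds change. How far have the bond changes come there? Judged by how far the bond changes have come at the transition state, 33% on average (under 40% early, over 60% late), the transition state is early; the per cent of the stretch says where it lies on the way, which is another measure. How high is the saddle point? The climb comes out as a barrier of 14.2 kcal/mol at B3LYP-D3(BJ)/ma-def2-SVP (with p functions on hydrogen) in a conductor-like polarizable continuum model of acetonitrile, in electronic energy, above the complex of the two partners. Right beside it we write a barrier of 18.1 kcal/mol at ωB97M-V/def2-TZVP//B3LYP-D3(BJ)/ma-def2-SVP (with p functions on hydrogen) in a conductor-like polarizable continuum model of acetonitrile, in electronic energy, above the complex of the two partners.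

We return to C1 and the atoms O2 and S3 beyond the saddle point: at 78% of the stretch of the path in which the bonds change, the electronic energy at B3LYP-D3(BJ)/ma-def2-SVP (with p functions on hydrogen) in a conductor-like polarizable continuum model of acetonitrile is 8.0 kcal/mol below the complex of the two partners, with O2-C1 at 1.69 Å (bond order 0.78), C1-S3 at 2.55 Å (0.13).

From the point at 78% of that stretch the energy has 28.1 kcal/mol yet to fall to the minimum at the product end of the path. The calculation gives a reaction energy of -36.1 kcal/mol at B3LYP-D3(BJ)/ma-def2-SVP (with p functions on hydrogen) in a conductor-like polarizable continuum model of acetonitrile, in electronic energy, between the minima at the two ends of the path.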